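Let us start with what the drawing tells us. The reactant is `C/[CH:5]=[C:2](/O)[N:6](N)[CH:7]=O`. C5 is an alkene carbon that carries a methyl group and a hydrogen, and it is doubly bonded to C2. C2 bears a hydroxyl group and is singly bonded to N6. N6 carries an amino group and the formyl carbon C7. In the product, `C[C@@H:5]([CH:7]=O)/[C:2](O)=[N:6]/N`, the formyl group sits on C5, which is now a stereocentre. We can read the changes straight from the two drawings. C7-C5 forms. N6-C7 breaks. N6-C2 rises to a double bond. C2-C5 drops to a single bond. The reacting atoms C5, C2, N6 and C7 close a ring of four atoms at the transition state.

What would one say from the structures alone? The forecaster reasoned that C5 would act as a nucleophilic carbon and that C7 would act as an electrophilic one. It reasoned that C5 would therefore start bonding to C7 while the link from C7 to nitrogen was still intact. The forecaster thought that this link would lengthen and break only afterwards, so it expected a path in two stages, addition and then expulsion. The forecaster judged reactant and product to be similarly stabilised, so it expected a central transition state. The forecaster argued that the four-membered array and the disturbed amide would cost energy, and it guessed a barrier on that basis.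

Now we walk along the path. We need two conventions on the board. On the energies, energies are given in electronic energy at B3LYP-D3(BJ)/def2-SVP in the gas phase, unless something else is named, and a barrier is counted from the minimum at the reactant end of the path. On the bonding, bond orders are Wiberg bond orders in the IAO basis and charges are IAO charges.

We stop at a point on the reactant side and look at the gap between C7 and C5 and at the bond from N6 to C7: at 25% of the stretch of the path in which the bonds change the electronic energy at B3LYP-D3(BJ)/def2-SVP in the gas phase is 28.0 kcal/mol above the minimum at the reactant end of the path, with C7-C5 at 2.52 Å (bond order 0.11), N6-C7 at 1.44 Å (0.98).

Next we look at the same two contacts around the top of the profile. The calculation gives that at 50% of that stretch the energy is 43.0 kcal/mol, with C7-C5 at 1.98 Å (bond order 0.52), N6-C7 at 1.56 Å (0.75).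

Where does the saddle point sit? The calculation gives that the transition state lies at 49% of the stretch of the path in which the bonds change. On its position: the blind forecast that the transition state would be central holds: judged by how far the bond changes have come, the transition state is central.

Do the two bonds change one after the other? For the new bond, C7-C5 is half changed at 49% of the stretch of the path in which the bonds change. For the bond to nitrogen, N6-C7 is half changed at 59% of that stretch. On the sequence: the blind forecast that C7-C5 would change before N6-C7 along the path has the numbers leaning in its favour: they put C7-C5 ahead, though not by enough on every measure for a firm call. On the shape of the path: the forecast that the path would run in two stages does not hold: the path has a single stage.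

How high is the climb? The calculation gives a 43.1 kcal/mol barrier in electronic energy above the minimum at the reactant end of the path at B3LYP-D3(BJ)/def2-SVP in the gas phase. Beside it, on the same geometries, the calculation gives a 42.5 kcal/mol barrier in electronic energy above the minimum at the reactant end of the path at ωB97M-V/def2-TZVP//B3LYP-D3(BJ)/def2-SVP in the gas phase. On the height: the blind forecast of 37.0 kcal/mol for the barrier in electronic energy above the minimum at the reactant end of the path at B3LYP-D3(BJ)/def2-SVP in the gas phase lies 6.1 kcal/mol under the calculated value.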